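In `c1ccc(/[CH:1]=[CH:4]/[CH2:6][SiH3:7])nc1>>c1ccc([C@H:1]([SiH3:7])[CH:4]=[CH2:6])nc1`, the bond Si7-C1 has to be made and the bond Si7-C6 has to be broken. As drawn, from left to right, this step is a 1,3-silyl shift of an allylsilane. The reactant is a pyridine with a three-carbon chain on the ring carbon next to the ring nitrogen. The chain atom attached to the ring is C1, which carries one hydrogen and is joined by a double bond to C4. C4 carries one hydrogen and a single bond to C6. The double bond between C1 and C4 is drawn trans, with the pyridine ring on C1 and C6 on C4 across it from each other. C6 is a methylene carbon, bearing two hydrogens and the silyl group, whose silicon Si7 has three hydrogens of its own. Si7-C6 breaks and Si7-C1 forms, so the silyl group passes from one end of the three-carbon chain to the other, onto the carbon that bears the pyridine ring. C4-C1 drops to a single bond and C6-C4 rises to a double bond. Every hydrogen stays on its atom, and the pyridine ring stays on C1 with all of its own bonds unchanged. New in the product are the bond from silicon to C1 and a terminal vinyl group, and C1 now bears four different groups: the pyridine ring, the silyl group, one hydrogen and that vinyl group, which makes it a stereocentre as drawn. Gas phase, electronic energies, barriers from the reactant at its lowest located minimum; the geometries come from B3LYP-D3(BJ)/def2-SVP. Between M06-2X/def2-TZVP and ωB97M-V/def2-TZVP this step's barrier moves by +2.0 kcal/mol: from 42.5 kcal/mol to 44.5 kcal/mol. The class's own record, 138 steps computed alike: a median move of +1.5 kcal/mol, eight of ten from +1.1 kcal/mol to +2.0 kcal/mol: this step lies at the upper edge of that span. In eight of ten or more of these steps the class's median, added to the barrier at M06-2X/def2-TZVP, gave the barrier at ωB97M-V/def2-TZVP to within 0.5 kcal/mol: on a next step of the class computed alike allow for that much. For this step the sum is 44.0 kcal/mol and the barrier at ωB97M-V/def2-TZVP 44.5 kcal/mol: 0.5 kcal/mol apart, within the allowance; taken as it is, the barrier at M06-2X/def2-TZVP misses that at ωB97M-V/def2-TZVP by 2.0 kcal/mol; this step is itself among the 138 steps counted.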